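The bonds at stake in `CCS[C@H]1C[C@@H:9]2[CH:2]=[C:8](C(=O)OC)[C@H:3]1[O:4][C:6]2=O>>CCS[C@H]1C[CH:9]=[CH:2][C:8](C(=O)OC)=[CH:3]1.O=[C:6]=[O:4]` are C9-C6 and C3-O4: both break. In the reactant, C3 bears O4 and is bonded to C8, which carries the ester group. C9 bears C6 and is bonded to C2. The ring's one double bond, C2-C8, lies between these two carbons. The bridge made of O4, C6 and the carbonyl oxygen leaves as `O=[C:6]=[O:4]`. The carbon ring that remains has six members and keeps the ethylthio group and the ester group, giving `CCS[C@@H]1[CH:3]=[C:8](C(=O)OC)[CH:2]=[CH:9]C1`. In the drawn product, C9-C2 rises to a double bond, C8-C3 rises to a double bond and C2-C8 drops to a single bond, while O4-C6 gains double-bond character.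

The step drawn here, read from left to right, is a retro-Diels-Alder loss of carbon dioxide from the bicyclic adduct of a 2-pyrone and an alkene.

How high is the saddle point that separates these two sides? From which minimum is that height counted, and how far does the number move when the energy method changes on the same structures? A convention comes first: energies are given in electronic energy at ωB97M-V/def2-TZVP//B3LYP-D3(BJ)/def2-SVP in the gas phase, unless something else is named, and a barrier is counted from the reactant at its lowest located minimum. Counted in this way, the step has a barrier of 39.6 kcal/mol in electronic energy above the reactant at its lowest located minimum at ωB97M-V/def2-TZVP//B3LYP-D3(BJ)/def2-SVP in the gas phase.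

The path also has a starting point of its own, the minimum reached at its reactant end. Counting from that point, the step has a barrier of 38.9 kcal/mol in electronic energy above the minimum at the reactant end of the path at ωB97M-V/def2-TZVP//B3LYP-D3(BJ)/def2-SVP in the gas phase.

Now the level of theory, with the structures held fixed. Set side by side, on the geometries optimised at B3LYP-D3(BJ)/def2-SVP, the saddle point's and those of the minima on both sides, the barrier in electronic energy above the reactant at its lowest located minimum in the gas phase comes to 33.5 kcal/mol at B3LYP-D3(BJ)/def2-SVP, 38.4 kcal/mol at PBE0-D3(BJ)/def2-SVP, 41.0 kcal/mol at ωB97X-D/def2-SVP, 38.6 kcal/mol at ωB97X-D/def2-TZVP and 39.6 kcal/mol at ωB97M-V/def2-TZVP. Each figure can also be read against the level that produced the geometries. For the first of the other levels, going from B3LYP-D3(BJ)/def2-SVP to PBE0-D3(BJ)/def2-SVP//B3LYP-D3(BJ)/def2-SVP, in electronic energy in the gas phase, raises the barrier, counted from the reactant at its lowest located minimum, by 4.9 kcal/mol. For the next, going from B3LYP-D3(BJ)/def2-SVP to ωB97X-D/def2-SVP//B3LYP-D3(BJ)/def2-SVP, in electronic energy in the gas phase, raises the barrier, counted from the reactant at its lowest located minimum, by 7.5 kcal/mol. With the triple-zeta basis on the same functional, going from B3LYP-D3(BJ)/def2-SVP to ωB97X-D/def2-TZVP//B3LYP-D3(BJ)/def2-SVP, in electronic energy in the gas phase, raises the barrier, counted from the reactant at its lowest located minimum, by 5.1 kcal/mol.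

Where does the step lead? The path ends with a reaction energy in electronic energy between the minima at the two ends of the path at ωB97M-V/def2-TZVP//B3LYP-D3(BJ)/def2-SVP in the gas phase that comes to -8.0 kcal/mol. The geometry's own level gives a reaction energy in electronic energy between the minima at the two ends of the path at B3LYP-D3(BJ)/def2-SVP in the gas phase that comes to -11.8 kcal/mol.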